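Two bonds to settle in `C[C:2]([CH3:9])=[CH:8]/[C:1](C)=[N:5]/c1cccc(C#N)c1>>C[C:2](=[CH2:9])/[CH:8]=[C:1](/C)[NH:5]c1cccc(C#N)c1`: H9-C9 breaks and H9-N5 forms. I read the chain next. C9 is a methyl carbon on C2. C2 is double-bonded to C8, C8 is joined to C1, and C1 is double-bonded to N5. N5 carries the ring with the cyano group. On the product side, C9-C2 rises to a double bond and C8-C1 rises to a double bond. C2-C8 drops to a single bond and C1-N5 drops to a single bond. N5 ends up bonded to the former H9, to C1 and to the ring.

As drawn, from left to right, this step is a [1,5] sigmatropic shift of hydrogen from a methyl group, cis to the imine carbon and facing the lone pair of nitrogen, to the nitrogen of a 1-azadiene, giving a dienamine.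

I fix the structures now. The saddle point and the minima on both sides were optimised at B3LYP-D3(BJ)/def2-SVP. Every other level here is a single point on those geometries.

Three questions stay open. How high is the barrier at each level? What reaction energy does each level give? How far does each barrier stand from the one at the geometry's own level? I take them one at a time and commit to nothing yet.

One convention comes before any energy: unless something else is named, an energy here is an electronic energy at B3LYP-D3(BJ)/def2-SVP in the gas phase and a barrier is counted from the reactant at its lowest located minimum.

Barriers, then. I take the levels by name, one basis set beside the other. Keeping the structures of the saddle point and of the minima on both sides as B3LYP-D3(BJ)/def2-SVP gave them, the barrier in electronic energy above the reactant at its lowest located minimum in the gas phase is 25.2 kcal/mol at B3LYP-D3(BJ)/def2-SVP, 29.0 kcal/mol at B3LYP-D3(BJ)/6-31G(d), 30.6 kcal/mol at M06-2X/6-31G(d), 23.3 kcal/mol at PBE0-D3(BJ)/def2-SVP, 26.9 kcal/mol at ωB97X-D/def2-SVP and 28.7 kcal/mol at ωB97X-D/def2-TZVP.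

Now the dienamine at the other end of the path. I start with a 4.3 kcal/mol reaction energy between the reactant and the product, each at its lowest located minimum, in electronic energy at B3LYP-D3(BJ)/def2-SVP in the gas phase. Beside it I note an 8.3 kcal/mol reaction energy between the reactant and the product, each at its lowest located minimum, in electronic energy at B3LYP-D3(BJ)/6-31G(d)//B3LYP-D3(BJ)/def2-SVP in the gas phase. Then comes a 7.7 kcal/mol reaction energy between the reactant and the product, each at its lowest located minimum, in electronic energy at M06-2X/6-31G(d)//B3LYP-D3(BJ)/def2-SVP in the gas phase. I add a 3.8 kcal/mol reaction energy between the reactant and the product, each at its lowest located minimum, in electronic energy at PBE0-D3(BJ)/def2-SVP//B3LYP-D3(BJ)/def2-SVP in the gas phase. The remaining two are a 4.8 kcal/mol reaction energy between the reactant and the product, each at its lowest located minimum, in electronic energy at ωB97X-D/def2-SVP//B3LYP-D3(BJ)/def2-SVP in the gas phase and a 5.3 kcal/mol reaction energy between the reactant and the product, each at its lowest located minimum, in electronic energy at ωB97X-D/def2-TZVP//B3LYP-D3(BJ)/def2-SVP in the gas phase.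

That leaves the third question. I walk the list in the same order. I start with the other basis set under the same name: in electronic energy in the gas phase, the change from B3LYP-D3(BJ)/def2-SVP to B3LYP-D3(BJ)/6-31G(d)//B3LYP-D3(BJ)/def2-SVP raises the barrier, counted from the reactant at its lowest located minimum, by 3.8 kcal/mol. Next in line, in electronic energy in the gas phase, the change from B3LYP-D3(BJ)/def2-SVP to M06-2X/6-31G(d)//B3LYP-D3(BJ)/def2-SVP raises the barrier, counted from the reactant at its lowest located minimum, by 5.4 kcal/mol. Then, in electronic energy in the gas phase, the change from B3LYP-D3(BJ)/def2-SVP to PBE0-D3(BJ)/def2-SVP//B3LYP-D3(BJ)/def2-SVP lowers the barrier, counted from the reactant at its lowest located minimum, by 1.9 kcal/mol. Now the pair that closes the list. In electronic energy in the gas phase, the change from B3LYP-D3(BJ)/def2-SVP to ωB97X-D/def2-SVP//B3LYP-D3(BJ)/def2-SVP raises the barrier, counted from the reactant at its lowest located minimum, by 1.7 kcal/mol. And for the final level, in electronic energy in the gas phase, the change from B3LYP-D3(BJ)/def2-SVP to ωB97X-D/def2-TZVP//B3LYP-D3(BJ)/def2-SVP raises the barrier, counted from the reactant at its lowest located minimum, by 3.5 kcal/mol.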